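Look first at the atoms that react in `Fc1ccccc1C[C:6]#[CH:9].C[BH:5]C>>C[B:5](C)[C:6](Cc1ccccc1F)=[CH2:9]`. C9 is the end carbon of the alkyne and carries its one hydrogen. C6, the inner alkyne carbon, carries a methylene group, and that methylene leads to a benzene ring with fluorine on the neighbouring ring carbon. Boron, labelled B5, carries two methyl groups and the hydrogen H5. Two new bonds form, C6-B5 and C9-H5, and B5-H5 breaks. C6-C9 is drawn triple on the left and double on the right. So boron ends up on the inner carbon and its hydrogen on the end carbon.

The step drawn here, read from left to right, is a hydroboration of an alkyne by a free monomeric borane, boron and hydrogen adding to one side over four centres.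

How high is the barrier for this step, and what happens to that number when the kind of energy, the level of theory or the medium is swapped?

A barrier needs its terms stated first: unless something else is named, an energy here is an electronic energy at ωB97M-V/def2-TZVP on geometries from B3LYP-D3(BJ)/def2-SVP in the gas phase, and a barrier is counted from the complex of the two partners. The calculation finds a 5.7 kcal/mol barrier in electronic energy above the complex of the two partners at ωB97M-V/def2-TZVP//B3LYP-D3(BJ)/def2-SVP in the gas phase for the saddle point of this step.

Start from that bare electronic number and go through the other kinds of energy in turn. Zero-point energy is the vibrational energy that a molecule keeps even at absolute zero. With it included, the step shows a 6.4 kcal/mol barrier in electronic energy with zero-point energy above the complex of the two partners at ωB97M-V/def2-TZVP//B3LYP-D3(BJ)/def2-SVP in the gas phase. Enthalpy comes next, with a 5.2 kcal/mol barrier in enthalpy above the complex of the two partners at ωB97M-V/def2-TZVP//B3LYP-D3(BJ)/def2-SVP in the gas phase. Moving on to free energy, the harmonic treatment gives an 8.8 kcal/mol barrier in free energy (harmonic, 1 atm) above the complex of the two partners at ωB97M-V/def2-TZVP//B3LYP-D3(BJ)/def2-SVP in the gas phase. With the low modes handled differently, the step has a 7.9 kcal/mol barrier in free energy (low modes after Grimme, 1 atm) above the complex of the two partners at ωB97M-V/def2-TZVP//B3LYP-D3(BJ)/def2-SVP in the gas phase. Changing the standard state leaves an 8.8 kcal/mol barrier in free energy (harmonic, 1 M) above the complex of the two partners at ωB97M-V/def2-TZVP//B3LYP-D3(BJ)/def2-SVP in the gas phase and a 7.9 kcal/mol barrier in free energy (low modes after Grimme, 1 M) above the complex of the two partners at ωB97M-V/def2-TZVP//B3LYP-D3(BJ)/def2-SVP in the gas phase.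

Now hold the geometries fixed and change only the level used for the energy. With the saddle point and the minima on both sides kept as optimised at B3LYP-D3(BJ)/def2-SVP, the barrier in electronic energy above the complex of the two partners in the gas phase comes to 5.1 kcal/mol at B3LYP-D3(BJ)/def2-SVP, 8.1 kcal/mol at B3LYP-D3(BJ)/def2-TZVP, 4.8 kcal/mol at M06-2X/6-31G(d), 6.2 kcal/mol at ωB97X-D/def2-TZVP and 5.7 kcal/mol at ωB97M-V/def2-TZVP. Set against the level that made the geometries, in electronic energy in the gas phase, the change from B3LYP-D3(BJ)/def2-SVP to B3LYP-D3(BJ)/def2-TZVP//B3LYP-D3(BJ)/def2-SVP raises the barrier, counted from the complex of the two partners, by 3.0 kcal/mol, and in electronic energy in the gas phase, the change from B3LYP-D3(BJ)/def2-SVP to ωB97X-D/def2-TZVP//B3LYP-D3(BJ)/def2-SVP raises the barrier, counted from the complex of the two partners, by 1.1 kcal/mol. In the same comparison, in electronic energy in the gas phase, the change from B3LYP-D3(BJ)/def2-SVP to M06-2X/6-31G(d)//B3LYP-D3(BJ)/def2-SVP moves the barrier, counted from the complex of the two partners, by 0.3 kcal/mol, which counts as about the same.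

Last comes the medium around the molecules. Going from the gas phase to a conductor-like polarizable continuum model of acetonitrile at B3LYP-D3(BJ)/def2-SVP, in electronic energy, moves the barrier, counted from the complex of the two partners, by 0.1 kcal/mol, which counts as about the same, and going from the gas phase to the SMD (solvation model based on density) continuum model of acetonitrile at B3LYP-D3(BJ)/def2-SVP, in electronic energy, moves the barrier, counted from the complex of the two partners, by 0.1 kcal/mol, which counts as about the same. For the other solvent, going from the gas phase to a conductor-like polarizable continuum model of toluene at B3LYP-D3(BJ)/def2-SVP, in electronic energy, moves the barrier, counted from the complex of the two partners, by 0.1 kcal/mol, which counts as about the same, and going from the gas phase to the SMD (solvation model based on density) continuum model of toluene at B3LYP-D3(BJ)/def2-SVP, in electronic energy, moves the barrier, counted from the complex of the two partners, by 0.2 kcal/mol, which counts as about the same.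

Where does the step lead past the saddle point? The path shows a reaction energy in electronic energy between the minima at the two ends of the path at B3LYP-D3(BJ)/def2-SVP in the gas phase that comes to -48.3 kcal/mol. The step has a reaction energy in electronic energy between the minima at the two ends of the path at ωB97M-V/def2-TZVP//B3LYP-D3(BJ)/def2-SVP in the gas phase that comes to -45.9 kcal/mol.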